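As drawn, both reactions start from the same ketene, `C[CH:4]=[C:3]=O`, with a methyl group on its end carbon C4 and the carbonyl carbon C3 right beside it. The trifluoromethyl member pairs it with `O=[C:7]=[CH:2]C(F)(F)F`, the isopropyl member with `CC(C)[CH:2]=[C:7]=O`. In both partners the end carbon is C2 and the carbonyl carbon is C7. The one group that changes sits directly on C2, an atom that takes on a new bond, and C2 is bonded to C7, which takes on a new bond too. C4-C7 and C3-C2 are the new bonds, and a four-membered ring closes with the carbonyl carbons C3 and C7 across from each other. The products are `C[C@H]1C(=O)[C@H](C(F)(F)F)C1=O` and `CC(C)[C@H]1C(=O)[C@H](C)C1=O`.

From the structures one would expect C4 to attack C7. The forecaster reasoned that the trifluoromethyl group would pull electron density out of its ketene and make C7 a better target for C4. That group was also expected to stabilize the negative charge arriving on C2 as the new bond to C7 forms. An isopropyl partner should stay electronically much like the methyl-bearing ketene, with C7 only modestly electrophilic. The forecaster concluded that the trifluoromethyl member would have the lower barrier and put a number on the gap.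

Unless something else is named, an energy here is an electronic energy at ωB97M-V/def2-TZVP on geometries from B3LYP-D3(BJ)/def2-SVP in the gas phase, and a barrier is counted from the separated molecules. The blind forecast that the trifluoromethyl member would have the lower barrier holds: the barrier in electronic energy above the separated molecules at ωB97M-V/def2-TZVP//B3LYP-D3(BJ)/def2-SVP in the gas phase for the isopropyl member, 18.4 kcal/mol, is higher than that for the trifluoromethyl member, 15.8 kcal/mol. The size of the gap: the blind forecast of 5.0 kcal/mol for the gap by which the trifluoromethyl member would lie below the other, both barriers taken in electronic energy above the separated molecules at ωB97M-V/def2-TZVP//B3LYP-D3(BJ)/def2-SVP in the gas phase, came out 2.4 kcal/mol too large. Set side by side, the barrier in electronic energy above the separated molecules at ωB97M-V/def2-TZVP//B3LYP-D3(BJ)/def2-SVP in the gas phase of the trifluoromethyl member lies 2.6 kcal/mol below that of the isopropyl member.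

Now to the transition states, one new bond at a time. By bond order is meant the Wiberg bond order in the IAO basis, at B3LYP-D3(BJ)/def2-SVP. C7 stands next to the changed group, and the next bond to ask about is C4-C7. For this bond, C4-C7 at the transition state of the trifluoromethyl member, 1.66 Å, is shorter than that bond at the transition state of the isopropyl member, 1.71 Å. In bond order, the share of its change in bond order that C4-C7 has made at the transition state of the isopropyl member, 70%, is smaller than that at the transition state of the trifluoromethyl member, 77%.

C2 carries the changed group itself, and its new bond is C3-C2. At this atom, C3-C2 at the transition state of the isopropyl member, 2.69 Å, is longer than that bond at the transition state of the trifluoromethyl member, 2.55 Å. Its bond order gives a plain finding: the share of its change in bond order that C3-C2 has made at the transition state of the isopropyl member, 15%, and that at the transition state of the trifluoromethyl member, 20%, are about the same.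

Each member can also be read on its own. At the transition state of the isopropyl member, C4-C7 is further along than C3-C2, and at the transition state of the trifluoromethyl member, C3-C2 is less advanced than C4-C7. Along the path, the transition state is central in both members.

At the far end of the step stands the four-membered ring, and there the reaction energy in electronic energy between the separate, relaxed molecules of the two sides at ωB97M-V/def2-TZVP//B3LYP-D3(BJ)/def2-SVP in the gas phase for the isopropyl member, -29.8 kcal/mol, is lower than that for the trifluoromethyl member, -26.4 kcal/mol. The same geometries give a second pair of barriers: the barrier in electronic energy above the separated molecules at B3LYP-D3(BJ)/def2-SVP in the gas phase for the trifluoromethyl member, 12.6 kcal/mol, is lower than that for the isopropyl member, 14.6 kcal/mol.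

Does the barrier go along with the C3-C2 distance at the transition state?

In this pair the lower barrier in electronic energy above the separated molecules at ωB97M-V/def2-TZVP//B3LYP-D3(BJ)/def2-SVP in the gas phase goes with the shorter C3-C2 distance at the transition state.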